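`Brc1ccc([C:8]2([C:2](=[O:4])[N-:1][Cl:6])CCC2)cc1`

Look at the anion first. N1 carries a negative charge and a chlorine, Cl6, and it sits on the carbonyl carbon C2, which holds the oxygen O4. C2 hangs on C8, a quaternary ring carbon that also bears a phenyl ring with bromine on the far side from the point of attachment. The carbon ring in the drawing has four members. Here is the reaction as drawn: `Brc1ccc([C:8]2([C:2](=[O:4])[N-:1][Cl:6])CCC2)cc1>>Brc1ccc([C:8]2([N:1]=[C:2]=[O:4])CCC2)cc1.[Cl-:6]`. Comparing the two sides, C8-N1 forms, C8-C2 breaks, N1-Cl6 breaks, and C2-N1 rises to a double bond. C8 has swapped its partner from carbon to nitrogen, and the chlorine has left as an ion.

As drawn, from left to right, this step is a Hofmann rearrangement of an N-haloamide anion to an isocyanate and a halide ion.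

For anyone planning this step, the open questions are plain. How high is the barrier? How far does that one number move with the kind of energy quoted, with the method, and with the medium?

Before any figure, the ground rules: unless the sentence names something else, read every energy as electronic energy at ωB97M-V/def2-TZVP on geometries from B3LYP-D3(BJ)/ma-def2-SVP (with p functions on hydrogen) in a conductor-like polarizable continuum model of water and every barrier as measured from the reactant at its lowest located minimum; the geometries were optimised in that medium too. On that footing, the step faces a barrier that comes to 21.5 kcal/mol in electronic energy above the reactant at its lowest located minimum at ωB97M-V/def2-TZVP//B3LYP-D3(BJ)/ma-def2-SVP (with p functions on hydrogen) in a conductor-like polarizable continuum model of water.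

Now take the same saddle point and change the kind of energy. With zero-point energy counted in, the step shows a barrier that comes to 19.8 kcal/mol in electronic energy with zero-point energy above the reactant at its lowest located minimum at ωB97M-V/def2-TZVP//B3LYP-D3(BJ)/ma-def2-SVP (with p functions on hydrogen) in a conductor-like polarizable continuum model of water. Enthalpy gives a barrier that comes to 20.1 kcal/mol in enthalpy above the reactant at its lowest located minimum at ωB97M-V/def2-TZVP//B3LYP-D3(BJ)/ma-def2-SVP (with p functions on hydrogen) in a conductor-like polarizable continuum model of water. The next kind is free energy, where the step shows a barrier that comes to 19.6 kcal/mol in free energy (harmonic, 1 atm) above the reactant at its lowest located minimum at ωB97M-V/def2-TZVP//B3LYP-D3(BJ)/ma-def2-SVP (with p functions on hydrogen) in a conductor-like polarizable continuum model of water.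

Soft vibrations get their own handling. The treatment of low modes after Grimme places each vibration's entropy between that of a harmonic oscillator and that of a free rotor, nearer the rotor the softer the vibration, and keeps zero-point energy and enthalpy harmonic. That treatment yields a barrier that comes to 19.5 kcal/mol in free energy (low modes after Grimme, 1 atm) above the reactant at its lowest located minimum at ωB97M-V/def2-TZVP//B3LYP-D3(BJ)/ma-def2-SVP (with p functions on hydrogen) in a conductor-like polarizable continuum model of water.

The standard state comes next. The change of standard state brings a barrier that comes to 19.6 kcal/mol in free energy (harmonic, 1 M) above the reactant at its lowest located minimum at ωB97M-V/def2-TZVP//B3LYP-D3(BJ)/ma-def2-SVP (with p functions on hydrogen) in a conductor-like polarizable continuum model of water, and alongside it stands a barrier that comes to 19.5 kcal/mol in free energy (low modes after Grimme, 1 M) above the reactant at its lowest located minimum at ωB97M-V/def2-TZVP//B3LYP-D3(BJ)/ma-def2-SVP (with p functions on hydrogen) in a conductor-like polarizable continuum model of water.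

Next, keep the structures and swap the method. One set of structures, the saddle point and the minima on both sides as optimised at B3LYP-D3(BJ)/ma-def2-SVP (with p functions on hydrogen), gives a barrier in electronic energy above the reactant at its lowest located minimum in a conductor-like polarizable continuum model of water of 13.0 kcal/mol at B3LYP-D3(BJ)/ma-def2-SVP (with p functions on hydrogen), 21.4 kcal/mol at M06-2X/def2-TZVP, 18.8 kcal/mol at PBE0-D3(BJ)/def2-TZVP and 21.5 kcal/mol at ωB97M-V/def2-TZVP.

The medium comes last. For the first case, going from the gas phase to a conductor-like polarizable continuum model of dichloromethane at B3LYP-D3(BJ)/ma-def2-SVP (with p functions on hydrogen), both on the geometries optimised in a conductor-like polarizable continuum model of water, in electronic energy, lowers the barrier, counted from the reactant at its lowest located minimum, by 4.5 kcal/mol. For the second, going from the gas phase to a conductor-like polarizable continuum model of acetonitrile at B3LYP-D3(BJ)/ma-def2-SVP (with p functions on hydrogen), both on the geometries optimised in a conductor-like polarizable continuum model of water, in electronic energy, lowers the barrier, counted from the reactant at its lowest located minimum, by 5.3 kcal/mol. For the third, going from the gas phase to a conductor-like polarizable continuum model of water at B3LYP-D3(BJ)/ma-def2-SVP (with p functions on hydrogen), both on the geometries optimised in a conductor-like polarizable continuum model of water, in electronic energy, lowers the barrier, counted from the reactant at its lowest located minimum, by 5.5 kcal/mol.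

That leaves where the step ends up. The step has a reaction energy that comes to -45.8 kcal/mol in electronic energy between the minima at the two ends of the path at B3LYP-D3(BJ)/ma-def2-SVP (with p functions on hydrogen) in a conductor-like polarizable continuum model of water. It also has a reaction energy that comes to -38.6 kcal/mol in electronic energy between the minima at the two ends of the path at ωB97M-V/def2-TZVP//B3LYP-D3(BJ)/ma-def2-SVP (with p functions on hydrogen) in a conductor-like polarizable continuum model of water.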